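`C[C:5]1=[C:4](C(F)(F)F)[C@H:6]2CC[C@@H:3]1[C:1]2=[O:8]>>C[C:5]1=[CH:3]CC[CH:6]=[C:4]1C(F)(F)F.[C-:1]#[O+:8]`

`C[C:5]1=[C:4](c2ccccc2)[C@@H:6]2CC[C@H:3]1[C:1]2=[O:8]>>C[C:5]1=[CH:3]CC[CH:6]=[C:4]1c1ccccc1.[C-:1]#[O+:8]`

As drawn, from left to right, either reaction is a cheletropic loss of carbon monoxide from a cyclic ketone to a diene.

In the trifluoromethyl member and the phenyl member alike, the skeleton is one bridged ketone: a six-membered carbon ring with one double bond in it, spanned by a one-carbon carbonyl bridge. The carbonyl carbon C1 carries O8 and is joined to the two bridgehead atoms, C3 and C6. Two methylene groups link C3 and C6 along one side of the ring. Along the other side run C5 and C4, joined by the ring double bond, and C5 bears a methyl group in both members.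

Two bonds break, C6-C1 and C3-C1, and C1 leaves with O8 as carbon monoxide. In the remaining ring, C6-C4 rises to a double bond, C5-C3 rises to a double bond, and C4-C5 drops to a single bond; in the departing carbon monoxide, C1-O8 rises to a triple bond.

The one group that differs stands on C4: a trifluoromethyl group in the trifluoromethyl member, a phenyl ring in the phenyl member. C4 is in neither breaking bond. It is the direct neighbour of C6, which loses its bond to C1, and it is an end of both C6-C4 and C4-C5.

The products are carbon monoxide and a six-membered ring diene, which carries the methyl group on C5 and the varied group on C4, with the two methylene groups opposite.

Both members' barriers are counted from the reactant at its lowest located minimum; which barrier is the lower is said only for gaps over 1.0 kcal/mol; each structure is the one optimised in the gas phase, with the solvent model added by a single-point calculation; the barriers are given in electronic energy, all of them at B3LYP-D3(BJ)/def2-SVP.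

The trifluoromethyl member comes to a barrier of 35.4 kcal/mol in the gas phase, the phenyl member to one of 36.6 kcal/mol: the two lie 1.2 kcal/mol apart, and the trifluoromethyl member has the lower barrier.

In a conductor-like polarizable continuum model of acetonitrile the barrier is 37.3 kcal/mol for the trifluoromethyl member and 38.7 kcal/mol for the phenyl member: the trifluoromethyl member has the lower barrier, by 1.4 kcal/mol.

Between the gas phase and the conductor-like model of acetonitrile the two barriers move by +1.9 kcal/mol (the trifluoromethyl member) and +2.1 kcal/mol (the phenyl member); the phenyl member's barrier less the trifluoromethyl member's makes a gap of +1.2 kcal/mol before the change and of +1.4 kcal/mol after, a move of 0.2 kcal/mol.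

Taking the counted pairs of the class together, 320 pairs of 264 reactions, the sizes of the moves have these medians: 2.0 kcal/mol for a barrier, 0.3 kcal/mol for a gap; for eight of ten gaps the move is 0.6 kcal/mol or less; 131 of the pairs have a gap that is called in the gas phase: in the conductor-like model of acetonitrile the order is kept in 116 of these, turned round in none and too close to call in 15; the count takes in this pair too.

As for a further pair of this class, take the gap in the gas phase as the estimate of the gap in the conductor-like model of acetonitrile, usually to within 0.6 kcal/mol; a single barrier is another matter: its median move, 2.0 kcal/mol, is at least twice the gap's, 0.3 kcal/mol; the 0.6 kcal/mol comes from the spread of the gaps' moves and says nothing of the error of the continuum model.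

For this pair the gap's move is 0.2 kcal/mol: within the 0.6 kcal/mol that covers eight cases of ten; the trifluoromethyl member has the lower barrier in the gas phase and in the conductor-like model of acetonitrile alike: the order holds.

How often such an estimate holds was counted on some computed cases of the class; for further cases it may hold less often.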